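Which bonds change in this molecule, and what sits at the atoms that react?

Let us read the groups off the drawing: `Cc1cc[c:8]([O:7]/[CH:3]=[N:2]/c2ccccc2)cc1>>Cc1cc[c:8]([N:2](c2ccccc2)[CH:3]=[O:7])cc1`. As drawn, from left to right, this step is a Chapman rearrangement. Take the left side atom by atom. C8 is a ring carbon of a para-tolyl group: a six-membered carbon ring with a methyl group on the carbon opposite C8. C8 carries no hydrogen, and its one bond outside the ring goes to O7. O7 has two neighbours, C8 and C3, and a single bond joins it to each. C3 lies outside both rings and bears one hydrogen, and its double bond goes to N2. N2 has two neighbours, C3 and a carbon of an unsubstituted phenyl ring. The reacting atoms thus form a chain from C8 through O7 and C3 to N2, with an aromatic ring at each end. No atom carries a formal charge as drawn, on either side of the arrow, and both sides hold the same atoms in the same number: nothing enters or leaves.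

Now the changes, which concern four bonds among these four atoms. C8-N2 forms, joining the two ends of the chain. C8-O7 breaks. O7-C3 rises to a double bond, and C3-N2 drops to a single bond. What is new in the product, `Cc1cc[c:8]([N:2]([CH:3]=[O:7])c2ccccc2)cc1`, is a nitrogen with three carbon groups: N2 now bears the phenyl ring, the tolyl ring through C8, and a formyl group, in which C3 keeps its hydrogen and O7 is a doubly bonded oxygen with no other neighbour. The methyl group and the bonds inside both rings stand as drawn on both sides.

B3LYP-D3(BJ)/def2-SVP for energies, geometries and harmonic frequencies alike, an ideal gas at 298.15 K and 1 atm; in this class one molecule passes through the saddle point, and barriers count from the reactant at its lowest located minimum. From electronic to Gibbs free energy a barrier adds three changes: zero-point energy, thermal enthalpy, and entropy times minus the temperature. The barrier goes from 45.3 kcal/mol in electronic energy to 43.2 kcal/mol in free energy: by -2.1 kcal/mol. By itself the entropy term is -0.2 kcal/mol: on one molecule's way to the saddle point, translation and nearly all rotation stay as they were. Over 127 counted reactions of the class: a median of -1.0 kcal/mol, -1.7 kcal/mol to -0.5 kcal/mol for four in five; here it lies under that range. Among these reactions a correction of -1.0 kcal/mol brought the electronic barrier to the one in free energy, within a margin of 0.7 kcal/mol, in at least four cases in five. What the median correction gives here, 44.3 kcal/mol, misses the computed 43.2 kcal/mol by 1.1 kcal/mol: outside the margin.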